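`CC(=O)NC[C@H]1CN(c2ccc(C[C:5](C)=[O:7])cc2)C(=O)O1.[IrH+:6]<-1<-2<-3<-45(<-[c]6([c]1([c]4([c]3(C)[c-]26C)C)C)C)<-[NH2:3]CC[N:4]5S(=O)(=O)C`

I begin with what stays the same on both sides. The oxazolidinone ring, its acetamidomethyl arm and the aryl ring on its nitrogen come through untouched, and Ir6 keeps its ring ligand and its diamine. Here is the step, a ketone and an iridium hydride complex: `CC(=O)NC[C@H]1CN(c2ccc(C[C:5](C)=[O:7])cc2)C(=O)O1.[IrH+:6]<-1<-2<-3<-45(<-[c]6([c]1([c]4([c]3(C)[c-]26C)C)C)C)<-[NH2:3]CC[N:4]5S(=O)(=O)C>>CC(=O)NC[C@H]1CN(c2ccc(C[C@@H:5](C)[OH:7])cc2)C(=O)O1.[Ir+:6]1<-2<-3<-4<-5([N:4](CC[NH:3]1)S(=O)(C)=O)<-[c]1(C)[c-]2(C)[c]5([c]3(C)[c]41C)C`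

What happens here is the reduction of a carbonyl group by an iridium hydride and the amine bound beside it. An arrow shows a ligand atom that lends electrons to the metal, and arrows from neighbouring carbons stand together for one side-on hold. The neural network potential OrbMol v2 yielded both geometries and energies. The ligands on Ir6 at the start include pentamethylcyclopentadienyl and a mesylated ethylenediamine. The charges drawn on the metal and on its ring cancel, and the complex is neutral. The two drawn molecules form a single complex at the start and at the end. I read the metal first. H6 sits on Ir6, and H3 sits on N3, the amine nitrogen. An ethylene bridge joins N3 to N4, and N4 carries the sulfonyl group. Then I read the ketone. C5 carries a methyl group and a benzyl group, and the benzyl group leads to the aryl ring. In the drawing C5-H6 and O7-H3 form while Ir6-H6 and N3-H3 break. I see a secondary alcohol at the end, with C5 as a new stereocentre, and an amido nitrogen at N3.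

The forecaster saw the drawing, the kind of step, the method and a note on the starting form, but no number. The forecaster reasoned that the methylated ring donated strongly and made H6 properly hydridic, while the sulfonyl-bearing N4 withdrew charge and sharpened the acidity of H3. It took the start to be the ketone docked through a hydrogen bond from H3 to O7, and it judged that partly giving up that contact would add to the barrier. It regarded the ketone as a plain one, with no conjugation to lose but no strong electrophilic pull, and it set aside the distant aryl and oxazolidinone groups. It expected one concerted, asynchronous outer-sphere step, with H6 reaching C5 first and H3 following as O7 gained charge, and it expected a modest barrier. It reasoned that donation from N3 helped the amido product, but that iridium held hydride strongly and the gas phase offered no help, which made the step mildly uphill. From that uphill step it expected a saddle somewhat late in hydride transfer.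

Now the calculation. OrbMol v2 aims to copy ωB97M-V/def2-TZVPD; a small network trained at that level on like steps corrected its electronic energies. The electronic energies include no zero-point energy, and a hydrogen moves in this step. Gas-phase electronic energy is meant, counted from the first minimum. I read a climb of 28.8 kcal/mol to the saddle point. The start is one located arrangement of the partners, in one conformer, which need not be the lowest. For the barrier the forecast stood at 11.0 kcal/mol, 17.8 kcal/mol too low. The step ends 3.9 kcal/mol above its start. The guess for end minus start, 6.0 kcal/mol, came out 2.1 kcal/mol too high. Just this one step of the cycle was calculated.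

Now I follow the atoms. Where does H6 go? Before the step Ir6-H6 is 1.60 Å, at the transition state 1.99 Å. For Ir6-H6 at the transition state the forecast came to 1.74 Å, 0.25 Å too short. At the transition state C5-H6 is 1.26 Å, after the step 1.10 Å. On C5-H6 at the saddle point the forecaster named 1.50 Å, which is 0.24 Å too long. The hydride still bridges metal and carbon at the transition state, nearer to carbon, while the proton is on the move. The angle Ir6-H6-C5 measures 148° in the transition structure. I turn to H3. Before the step N3-H3 is 1.02 Å, at the transition state 1.13 Å. The angle N3-H3-O7 measures 166° at the saddle point. No length is given for O7-H3 in the transition state, where the method is less certain. O7-H3 is 0.98 Å after the step. I check the carbonyl. O7-C5 goes from 1.21 Å before the step to 1.32 Å at the saddle and to 1.42 Å after the step. I finish on the nitrogens of the metal. Before the step Ir6-N3 is 2.15 Å, at the saddle point 2.10 Å, after the step 1.97 Å. At the saddle point Ir6-N4 stands at 2.09 Å; it is 2.12 Å before the step and 2.02 Å after the step.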